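Hydrogen member: `[CH:4]#[N+:8][S-:1].CS[CH:5]=[CH2:3]>>CS[C@@H:5]1[S:1][N:8]=[CH:4][CH2:3]1`

Cyclobutyl member: `C1CC([C:4]#[N+:8][S-:1])C1.CS[CH:5]=[CH2:3]>>CS[C@@H:5]1[S:1][N:8]=[C:4](C2CCC2)[CH2:3]1`

The pair shown is made of two reactions of a single class: from left to right as drawn, a 1,3-dipolar cycloaddition of a nitrile sulfide to an alkene each time.

Same in both: the alkene partner, with its methylthio group on C5 and a methylene end at C3, and the three-atom chain S1, N8, C4 of the nitrile sulfide, formal minus on S1, formal plus on N8. The left-hand side of each reaction is these two molecules. The right-hand side of each is one molecule, a five-membered ring of S1, N8, C4, C3 and C5. Two new bonds close it: C4-C3 and S1-C5. Nothing is broken outright: every atom pair joined on the left-hand side is still joined on the right-hand side. C4-N8 is triple on the left-hand side and double on the right-hand side. C3-C5 drops to a single bond. The formal charges on S1 and N8 are gone on the right-hand side.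

Now the one change. In the hydrogen member C4 bears a hydrogen atom; in the cyclobutyl member C4 bears a cyclobutyl ring, joined through one of its ring carbons. That group stands directly on C4, an atom whose bonds change, on both sides: on the left-hand side at the triple-bonded carbon of the nitrile sulfide, on the right-hand side at the ring carbon double-bonded to N8.

For both members the reaction energy is taken between the separate, relaxed molecules of the two sides, right-hand side less left-hand side; lower means further towards the negative; at 1.0 kcal/mol or less apart, two reaction energies are too close to call; structures are not part of the comparison: reactants and products are those of B3LYP-D3(BJ)/def2-SVP, and so are the harmonic frequencies; the reaction energies compared come from the single level B3LYP-D3(BJ)/def2-SVP, for the gas phase; free energy is meant at 298.15 K, with each molecule as an ideal gas at 1 atm; a product that is one molecule has less free motion than the two reactants had, and only the free energy counts that loss of entropy.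

In electronic energy the reaction energy of the hydrogen member is -48.3 kcal/mol and that of the cyclobutyl member -45.9 kcal/mol; the difference comes to 2.4 kcal/mol, and the lower value belongs to the hydrogen member.

The reaction energies in free energy are -31.1 kcal/mol (the hydrogen member) and -28.1 kcal/mol (the cyclobutyl member): a difference of 3.0 kcal/mol, and the hydrogen member lies lower.

The difference, the cyclobutyl member's reaction energy less the hydrogen member's, is what a formal exchange would cost or give: the cyclobutyl member's reaction forwards together with the hydrogen member's backwards.

On going from electronic energy to free energy the reaction energy of the hydrogen member shifts by +17.2 kcal/mol, the one of the cyclobutyl member by +17.8 kcal/mol; that takes the difference from +2.4 kcal/mol to +3.0 kcal/mol: a change of 0.6 kcal/mol.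

The count for this class covers 1,131 pairs built from 621 reactions: 0.7 kcal/mol is the median size of a difference's change, 17.4 kcal/mol that of a reaction energy's shift; in eight pairs out of ten the change is 1.4 kcal/mol or less; 879 pairs can be ranked in electronic energy, and in free energy the ranking is unchanged in 802, reversed in none and lost, as too close, in 77; this pair was itself counted.

If a further pair from the class is to be judged, take the difference as it stands in electronic energy and use that value in free energy: eight pairs out of ten stay within 1.4 kcal/mol; the ranking is kept in 802 of 879 ranked pairs; for a single reaction energy the median shift is 17.4 kcal/mol, two times the difference's 0.7 kcal/mol or more; the 1.4 kcal/mol reflects how the differences scatter, not how accurate the harmonic treatment is.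

The rule, applied to this pair, misses by 0.6 kcal/mol, within the 1.4 kcal/mol allowed; the hydrogen member stays the lower member, in electronic energy and in free energy.

How often such an estimate holds was counted on some computed cases of the class; for further cases it may hold less often.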